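The structures of `CC(C)C/[C:5]([CH-:6][N+:8]#[C:7]C)=[N:3]\C>>CC(C)C[c:5]1[cH:6][n:8][c:7](C)[n:3]1C` show a methyl group on C7 and a second methyl group on N3, while C5, next to N3, carries the isobutyl group and C6 carries one hydrogen. N8 stands between C6 and C7 and bears the formal positive charge, and C6 bears the formal negative charge. As drawn, from left to right, this step is a ring closure of a C-imidoyl nitrile ylide to an imidazole. The new bond is C7-N3. The product has a five-membered ring. In a drawing of that ring with localised bonds, C5-N3 drops to a single bond and C6-C5 rises to a double bond, and C7-N8, triple in the reactant, is double in the ring.

How high is the saddle point on the way from the open chain to the ring? And which of the numbers that can be quoted for one saddle point is meant by the barrier? The convention comes first: barriers are counted from the reactant at its lowest located minimum; unless something else is named they are given in electronic energy, in the gas phase, at ωB97M-V/def2-TZVP//B3LYP-D3(BJ)/def2-SVP. On that footing the calculation gives a 1.9 kcal/mol barrier in electronic energy above the reactant at its lowest located minimum at ωB97M-V/def2-TZVP//B3LYP-D3(BJ)/def2-SVP in the gas phase.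

The next question is what each further term of the energy does to this figure. With the zero-point energy included, the step has a 1.6 kcal/mol barrier in electronic energy with zero-point energy above the reactant at its lowest located minimum at ωB97M-V/def2-TZVP//B3LYP-D3(BJ)/def2-SVP in the gas phase. The thermal correction gives a 1.2 kcal/mol barrier in enthalpy above the reactant at its lowest located minimum at ωB97M-V/def2-TZVP//B3LYP-D3(BJ)/def2-SVP in the gas phase. The free energy of activation is the Gibbs energy of the transition state minus that of the reactant, the quantity that enters a rate expression. With every mode treated as harmonic, the saddle point carries a 2.2 kcal/mol barrier in free energy (harmonic, 1 atm) above the reactant at its lowest located minimum at ωB97M-V/def2-TZVP//B3LYP-D3(BJ)/def2-SVP in the gas phase. A change of standard state leads to a 2.2 kcal/mol barrier in free energy (harmonic, 1 M) above the reactant at its lowest located minimum at ωB97M-V/def2-TZVP//B3LYP-D3(BJ)/def2-SVP in the gas phase. A separate choice concerns the low modes, and it yields a 2.1 kcal/mol barrier in free energy (low modes after Grimme, 1 atm) above the reactant at its lowest located minimum at ωB97M-V/def2-TZVP//B3LYP-D3(BJ)/def2-SVP in the gas phase. With the standard state changed once more, the same structures yield a 2.1 kcal/mol barrier in free energy (low modes after Grimme, 1 M) above the reactant at its lowest located minimum at ωB97M-V/def2-TZVP//B3LYP-D3(BJ)/def2-SVP in the gas phase.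

From where is the climb counted? A single molecule reacts here, and the count starts at a minimum of that molecule. So far the zero has been its lowest minimum. The minimum at the reactant end of the path is a starting point of its own, and from it the calculation has a 1.0 kcal/mol barrier in electronic energy above the minimum at the reactant end of the path at ωB97M-V/def2-TZVP//B3LYP-D3(BJ)/def2-SVP in the gas phase.

The step shows a -62.5 kcal/mol reaction energy in electronic energy between the minima at the two ends of the path at B3LYP-D3(BJ)/def2-SVP in the gas phase. The path has a -68.8 kcal/mol reaction energy in electronic energy between the minima at the two ends of the path at ωB97M-V/def2-TZVP//B3LYP-D3(BJ)/def2-SVP in the gas phase.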